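The question is how high the barrier of the step `CO/[CH:3]=[CH:9]/[CH:8]=[CH2:4].O=C1C[C:5](=[CH2:6])C(=O)O1>>CO[C@@H:3]1[CH:9]=[CH:8][CH2:4][CH2:6][C@@:5]12CC(=O)OC2=O` lies, and which number the word barrier stands for.

C3 carries the methoxy group and stands at one end of the chain C3, C9, C8, C4, whose other end, C4, is a methylene end. In the partner, C5 is joined by a double bond to the methylene carbon C6. C5 also belongs to a five-membered anhydride ring, with a carbonyl group on one side of it and a ring methylene on the other. Two bonds form, C4-C6 and C3-C5. C8-C9 rises to a double bond, while C4-C8, C9-C3 and C6-C5 each drop to a single bond. The transition state is endo, and its reacting atoms form a ring of six atoms. In the product, C5 has four carbon neighbours and is the spiro centre shared by the new six-membered ring and the anhydride ring.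

As drawn, from left to right, this step is a Diels-Alder reaction.

The forecaster reasoned that the donor methoxy group and the acceptor anhydride would lower the barrier compared with an unsubstituted case. It expected the quaternary centre at C5 to claw part of that lowering back. The reaction should run downhill because two pi bonds would be traded for two sigma bonds. The spiro junction at C5 should trim part of that gain.

The level is ωB97M-V/def2-TZVP//B3LYP-D3(BJ)/def2-SVP in the gas phase and the energies are given in electronic energy, unless something else is named; a barrier is counted from the separated molecules.

For the bare saddle point, the calculation gives a barrier of 11.8 kcal/mol in electronic energy above the separated molecules at ωB97M-V/def2-TZVP//B3LYP-D3(BJ)/def2-SVP in the gas phase. The blind forecast of 16.0 kcal/mol for the barrier in electronic energy above the separated molecules at ωB97M-V/def2-TZVP//B3LYP-D3(BJ)/def2-SVP in the gas phase lies 4.2 kcal/mol over the calculated value.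

Zero-point energy is the vibrational energy that a molecule keeps even at absolute zero. With that term included, the same saddle point has a barrier of 13.8 kcal/mol in electronic energy with zero-point energy above the separated molecules at ωB97M-V/def2-TZVP//B3LYP-D3(BJ)/def2-SVP in the gas phase. Enthalpy is the following kind, and the step shows a barrier of 13.0 kcal/mol in enthalpy above the separated molecules at ωB97M-V/def2-TZVP//B3LYP-D3(BJ)/def2-SVP in the gas phase. Passing to free energy, the step has a barrier of 27.6 kcal/mol in free energy (harmonic, 1 atm) above the separated molecules at ωB97M-V/def2-TZVP//B3LYP-D3(BJ)/def2-SVP in the gas phase. Going from electronic energy to free energy (harmonic, 1 atm) at B3LYP-D3(BJ)/def2-SVP in the gas phase raises the barrier, counted from the separated molecules, by 15.8 kcal/mol. With the low modes treated separately, the saddle point stands at a barrier of 28.2 kcal/mol in free energy (low modes after Grimme, 1 atm) above the separated molecules at ωB97M-V/def2-TZVP//B3LYP-D3(BJ)/def2-SVP in the gas phase. The standard state is the remaining choice, and its change gives a barrier of 25.7 kcal/mol in free energy (harmonic, 1 M) above the separated molecules at ωB97M-V/def2-TZVP//B3LYP-D3(BJ)/def2-SVP in the gas phase for the harmonic treatment and a barrier of 26.3 kcal/mol in free energy (low modes after Grimme, 1 M) above the separated molecules at ωB97M-V/def2-TZVP//B3LYP-D3(BJ)/def2-SVP in the gas phase for the treatment of the low modes.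

What remains is where the step leads. The path closes with a -25.7 kcal/mol reaction energy in electronic energy between the minima at the two ends of the path at B3LYP-D3(BJ)/def2-SVP in the gas phase. Its minima also show a -30.4 kcal/mol reaction energy in electronic energy between the minima at the two ends of the path at ωB97M-V/def2-TZVP//B3LYP-D3(BJ)/def2-SVP in the gas phase. The separate molecules show a -42.4 kcal/mol reaction energy in electronic energy between the separate, relaxed molecules of the two sides at ωB97M-V/def2-TZVP//B3LYP-D3(BJ)/def2-SVP in the gas phase. The blind forecast of -36.0 kcal/mol for the reaction energy in electronic energy between the separate, relaxed molecules of the two sides at ωB97M-V/def2-TZVP//B3LYP-D3(BJ)/def2-SVP in the gas phase lies 6.4 kcal/mol over the calculated value.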